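Begin at the reactant end of the path, before any bond has started to change. Two separate molecules stand there, `C/[N:5]=[N+:8](\C)[N-:7]C(=O)C(F)(F)F` and `C/[CH:1]=[CH:4]/CC#N`, and the other end of the path holds a single molecule, `C[N:5]1[N:8](C)[N:7](C(=O)C(F)(F)F)[C@@H:1](C)[C@@H:4]1CC#N`.

As drawn, from left to right, this step is a 1,3-dipolar cycloaddition of an azimine to an alkene.

The azimine is a chain of three nitrogens, N5, N8 and N7. N5 carries a methyl group and is joined to N8 by a double bond. N8, the central atom of the chain, carries a second methyl group and a formal positive charge. N7 carries the formal negative charge, is joined to N8 by a single bond, and bears a trifluoroacetyl group: its carbonyl carbon sits directly on N7, and a trifluoromethyl group sits on that carbonyl carbon. The two ends of the chain differ as drawn, with a methyl group on N5 and an acyl group on N7.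

The alkene consists of two carbons, C1 and C4, joined by a double bond, and each of them carries one hydrogen. C1 bears a methyl group. C4 bears a cyanomethyl group: a methylene carbon sits on C4, and the cyano group sits on that methylene carbon.

Two bonds form in this step, and nothing is drawn as breaking. The new bond N5-C4 joins the methyl-bearing end of the azimine to the alkene carbon with the cyanomethyl group. The new bond N7-C1 joins the acyl-bearing end to the alkene carbon with the methyl group. N5-N8 drops to a single bond, and C4-C1 drops to a single bond. The product is a saturated five-membered ring of three nitrogens and two carbons, running N5, N8, N7, C1, C4 and back to N5. Its formal charges are gone. Every substituent stays on its atom: methyl groups on N5, N8 and C1, the trifluoroacetyl group on N7, the cyanomethyl group on C4. The product is drawn with a defined configuration at C1 and at C4. The transition state on this path has the exo shape.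

How far a bond has come means the share that it has made of its change in Wiberg bond order between the path's two ends; energies are electronic, at B3LYP-D3(BJ)/def2-SVP, in the gas phase, counted from the complex of the two partners. 22.0 kcal/mol up to the saddle point, -19.9 kcal/mol from end to end of the path. At the saddle point N5-C4 measures 2.06 Å (bond order 0.46) and N7-C1 measures 2.07 Å (bond order 0.40). At the saddle point the two forming bonds have come 43% of their way on the mean; its class, 202 steps computed alike, has a median of 39%, with eight of ten from 34% to 42%: this step lies at the upper edge of that span, within a point of its end. Of these steps the half with a reaction energy of -29.3 kcal/mol or under has its saddle points at a median of 37%, the other half at 39%: in this class the bonds have come less far at the saddle points of the more downhill steps; this step is of the less downhill half. Taken class by class, 154 classes computed alike: the classes' saddle points lie at a median of 26% in the third with the most downhill median reaction energies (-108.0 kcal/mol to -35.0 kcal/mol), 39% in the middle third, 51% in the third at the uphill end (-10.0 kcal/mol to +38.3 kcal/mol); this step's class, at -29.3 kcal/mol, belongs to the middle third; for related steps textbooks know this direction, the more downhill the earlier the saddle point, as the Hammond postulate. In this step's class the bonds have come within 5 points of the class's median in eight of ten or more of the steps: so much to allow for on a next step of the class; less far the more downhill that next step is.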